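`CCC[C:9]1=[C:8](C)[CH2:7][N:3]=[N:4][CH2:6]1>>CCC[C:9]([C:8](C)=[CH2:7])=[CH2:6].[N:3]#[N:4]`

`CCOC(=O)[C:9]1=[C:8](C)[CH2:7][N:3]=[N:4][CH2:6]1>>CCOC(=O)[C:9]([C:8](C)=[CH2:7])=[CH2:6].[N:3]#[N:4]`

As drawn, from left to right, either reaction is a retro-Diels-Alder loss of dinitrogen from a 3,6-dihydropyridazine to a diene.

What stays the same in both reactions is the ring: the propyl member and the ethoxycarbonyl member each start from a six-membered ring that holds two adjacent nitrogen atoms joined by a double bond. N3 is bonded to the methylene carbon C7, and N4 to the methylene carbon C6. C7 is attached to C8 and C6 to C9, and C8 and C9 share the carbon-carbon double bond of the ring. C8 carries a methyl group in both members. Two bonds break, C7-N3 and C6-N4, and no bond forms between atoms that were previously unconnected. C7-C8 and C9-C6 each rise to a double bond, C8-C9 drops to a single bond, and N4-N3 rises to a triple bond. The one group that is changed stands on C9: a propyl group in the propyl member, an ethoxycarbonyl group in the ethoxycarbonyl member. C9 is therefore a reacting atom with both its ring bonds changing order, and it stands next to C6, one of the two carbons that lose their bond to nitrogen. The products are dinitrogen, made of N3 and N4, and an open-chain diene with C6 and C7 as its methylene ends, still bearing the methyl group on C8 and the changed group on C9.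

Every barrier below is an electronic energy at B3LYP-D3(BJ)/def2-SVP; at 1.0 kcal/mol or less a gap counts as too close to call; no structure is optimised anew in the solvent model: the geometries are the gas-phase ones; for either member a barrier is the height above the reactant at its lowest located minimum.

In the gas phase, the propyl member has a barrier of 12.3 kcal/mol and the ethoxycarbonyl member one of 11.1 kcal/mol: the two lie 1.2 kcal/mol apart, and the ethoxycarbonyl member has the lower barrier.

For the propyl member the barrier in a conductor-like polarizable continuum model of acetonitrile is 14.3 kcal/mol, for the ethoxycarbonyl member it is 13.4 kcal/mol; with 0.9 kcal/mol between the two, the barriers are too close to call.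

With the change of medium the propyl member's barrier moves by +2.0 kcal/mol and the ethoxycarbonyl member's by +2.3 kcal/mol; with its sign, as the ethoxycarbonyl member's barrier less the propyl member's, the gap reads -1.2 kcal/mol and then -0.9 kcal/mol: a move of 0.3 kcal/mol.

Over 315 counted pairs, made of 253 reactions of this class, barriers move by 1.9 kcal/mol in the median, gaps by 0.4 kcal/mol, each taken without its sign; in eight of ten pairs the gap moves by 0.8 kcal/mol at most; among the 144 pairs with a called gap in the gas phase the order is the same in the conductor-like model of acetonitrile for 124, the other way round for 1 and too close to call for 19; the count holds this pair too.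

Where a further pair of the class comes in, what the gap is in the gas phase serves as the estimate in the conductor-like model of acetonitrile, and 0.8 kcal/mol is what eight of ten keep within; the barriers themselves move at least twice as far: 1.9 kcal/mol in the median against 0.4 kcal/mol; what is counted is how the change of medium carries through a pair, not the error of the continuum model.

This pair's own move of the gap, 0.3 kcal/mol, lies within the 0.8 kcal/mol of eight in ten; the ethoxycarbonyl member has the lower barrier in the gas phase; in the conductor-like model of acetonitrile the two are too close to call.

How often such an estimate holds was counted on some computed cases of the class; for further cases it may hold less often.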